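The structures alone: `CCOC(=O)[C:7]([S:8][CH2:9][CH:4]=[CH2:5])=[CH2:3]>>CCOC(=O)[C:7](=[S:8])[CH2:3][CH2:5][CH:4]=[CH2:9]`. At first sight the forecaster thought of a single concerted shift through a six-membered cyclic transition state. As drawn, from left to right, this step is a Claisen-type [3,3]-sigmatropic rearrangement of an allyl vinyl or allyl aryl ether, sulfide or amine.

What can be read off the drawing before anything is assumed? C7 carries the ester group, holds S8 by a single bond and holds the methylene carbon C3 by a double bond. S8 in turn holds an allyl group through C9, and that group runs on to C4 and C5, with its double bond between C4 and C5. Which bonds have to change? C3-C5 forms and S8-C9 breaks. In the same step C7-S8 rises to a double bond and C3-C7 drops to a single bond. C9-C4 rises to a double bond and C4-C5 drops to a single bond.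

What would someone with only this drawing make of the substituent? The forecaster reasoned that conjugation of the vinyl group with the ester should make C3 more electrophilic. It reasoned that this should take the barrier down somewhat. What of the sulfur? The forecaster thought that sulfur with its long bonds should leave the forming and the breaking bond both long at the transition state. And the boat-shaped path? A boat shape was thought to suffer from eclipsing, and that should push the barrier back up. The forecaster expected C3-C5 to be a bit longer for that shape. Where on the path should the saddle point lie? The forecaster reasoned that a carbon-carbon bond replacing a carbon-sulfur bond would release energy, but not enough to pull the transition state early. It expected a transition state near the middle of the path. It guessed one figure for the barrier and one length each for C3-C5 and S8-C9.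

Each of those claims needs testing, and the prior question is what kind of path there is at all. Is this one event or several? The path has a single stage. The saddle point on it has a single imaginary frequency of 389i cm-1. Its six reacting atoms lie roughly as in the boat form of cyclohexane. What moves in the imaginary mode? Of the stretching of the two forming and breaking bonds in the imaginary mode, C3-C5 makes up 72%; of the stretching of the two forming and breaking bonds in the imaginary mode, S8-C9 makes up 28%.

How high is the barrier? A height means nothing until its terms are fixed. Unless something else is named, an energy here is an electronic energy at ωB97M-V/def2-TZVP on geometries from B3LYP-D3(BJ)/def2-SVP in the gas phase, and a barrier is counted from the reactant at its lowest located minimum. Does the height hang on the method? On the geometries optimised at B3LYP-D3(BJ)/def2-SVP, the saddle point's and those of the minima on both sides, the barrier in electronic energy above the reactant at its lowest located minimum in the gas phase comes to 24.9 kcal/mol at B3LYP-D3(BJ)/def2-SVP, 30.7 kcal/mol at ωB97X-D/6-311+G(d,p), 30.7 kcal/mol at ωB97X-D/def2-SVP, 31.6 kcal/mol at ωB97X-D/def2-TZVP and 31.9 kcal/mol at ωB97M-V/def2-TZVP. The blind forecast of 27.0 kcal/mol for the barrier in electronic energy above the reactant at its lowest located minimum at ωB97M-V/def2-TZVP//B3LYP-D3(BJ)/def2-SVP in the gas phase lies 4.9 kcal/mol under the calculated value.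

The lengths need a reference point each. For the forming bond that point is C3-C5 measuring 1.55 Å at the product end of the path. The saddle point itself has C3-C5 measuring 2.15 Å at the transition state. The forecast of 2.25 Å for C3-C5 is 0.10 Å longer than the calculated value and counts as a hit.

For the breaking bond the reference is S8-C9 measuring 1.83 Å at the reactant end of the path. The optimised saddle point has S8-C9 measuring 2.40 Å at the transition state. The forecast of 2.40 Å for S8-C9 is exactly the calculated value and counts as a hit.

Lengths of two different kinds of bond are hard to set side by side, so a common measure is needed. By bond order is meant the Wiberg bond order in the IAO basis, by charge the IAO charge, at B3LYP-D3(BJ)/def2-SVP. What of the bonds that shift between single and double? On the sulfur side the saddle point holds C7-S8 with a bond order of 1.39 at the transition state and C3-C7 with a bond order of 1.44. On the allyl side it holds C9-C4 with a bond order of 1.47 and C4-C5 with a bond order of 1.44. Does the sulfur atom carry a different charge along the way? The reactant has S8 with a charge of 0.18 e at the reactant end of the path, and the saddle point has S8 with a charge of -0.01 e at the transition state.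

How far has the whole event come at the saddle point? C3-C5 stands at 42% of its change in bond order, and S8-C9 stands at 57% of its change in bond order. Over both bonds, the two forming and breaking bonds have made 50% of their change in bond order on average. The blind forecast that the transition state would be central holds: this is a central transition state.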